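At the transition state of this step, how much bond does the reacting carbon hold to each of its two partners?

We write the step on the board: `[C@@H]12C(C)=C[C@@H](N(C1)C(=O)N2O[C@@H]([C:1](=O)[O-:9])F)C(N)=O.c1c([CH2:8][Br:4])ccc(F)c1>>[C:1](=O)([C@H](ON1[C@@H]2C(C)=C[C@H](C(N)=O)N(C1=O)C2)F)[O:9][CH2:8]c1ccc(F)cc1.[Br-:4]`.

The step is a displacement of halide from an alkyl halide by a carboxylate.

Let us read the labels. On the left, O9 carries the formal negative charge and is bonded to C1, a carbonyl carbon. C1 is joined to a carbon that bears fluorine and an oxygen. In the other partner, C8 is a methylene carbon attached to a benzene ring with fluorine para to it, and C8 also holds Br4. One bond forms, O9-C8, and one breaks, C8-Br4. On the right, the formal negative charge sits on Br4.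

So we have some questions on the board. How long are the two bonds at the transition state? What angle do O9 and Br4 make at C8? Which partner gives electrons?

For the two outer pictures, we take C8-Br4 measuring 1.97 Å in the path's first minimum and O9-C8 measuring 1.46 Å in the path's last minimum. Between them stands the saddle point, with an O9-C8 distance of 2.04 Å and C8-Br4 at 2.49 Å in the transition structure. The computation shows an angle O9-C8-Br4 of 160° at the saddle.

Now we can return to our opening question, with a word on terms: GFN2-xTB provided both the charges and the Wiberg bond orders. At the reacting carbon we find a bond order of 0.27 for O9-C8 at the transition state and a bond order of 0.50 for C8-Br4. What of the bond joining O9 to C1? Here we find a bond order of 1.41 for C1-O9.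

And the electrons? The substrate has given up charge at the transition state, and the fluorobenzyl bromide has taken up charge at the transition state.

How high is this step? We fix the terms for the energy: barriers start from the complex of both partners, in gas-phase electronic energy, where nothing else is named.

OrbMol v2 (a neural network potential) supplied both geometries and energies.

For this step, the computation finds a barrier of 15.9 kcal/mol. A single starting conformer underlies the barrier. The potential stands in for ωB97M-V in def2-TZVPD.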